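`C[C:3]#[N+:2][N-:5][C:9](c1ccccc1)=[CH2:6]`

A methyl group on C3 and a phenyl group on C9 are the two substituents that sit on the reacting atoms of `C[C:3]#[N+:2][N-:5][C:9](c1ccccc1)=[CH2:6]>>C[C:3]1=[N:2][N:5]=[C:9](c2ccccc2)[CH2:6]1`. The step drawn here, read from left to right, is a 1,5-electrocyclisation of an N-vinyl nitrile imine.

The reactant is an open chain of five labelled heavy atoms, running C3, N2, N5, C9, C6, and the two carbons C3 and C6 stand at its ends. C3 has two neighbours as drawn: the carbon of the methyl group and N2, to which it is joined by a triple bond. N2 bears a formal positive charge and N5 a formal negative charge, and these two adjacent nitrogens carry neither substituents nor hydrogens. N5 is joined by a single bond to C9. C9 holds the phenyl group through a single bond and is joined to C6 by a double bond. C6 is a methylene end with two hydrogens, and it has C9 as its only heavy neighbour.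

Reactant and product hold the same atoms, so this step is an isomerisation: nothing leaves and nothing is added. The one bond that forms is C3-C6, which joins the two ends of the chain. The triple bond C3-N2 drops to a double bond. The double bond C9-C6 drops to a single bond. The bond N5-C9 rises to a double bond.

The product is a neutral five-membered ring with two carbon-nitrogen double bonds, and its formal charges are gone. C3 now has three neighbours, and the methylene carbon C6 links C3 and C9 as the one saturated ring atom.

In this class one molecule passes through the saddle point; level, geometries and harmonic frequencies: B3LYP-D3(BJ)/def2-SVP; an ideal gas, 298.15 K, 1 atm; barriers count from the reactant at its lowest located minimum. From electronic to Gibbs free energy a barrier adds three changes: zero-point energy, thermal enthalpy, and entropy times minus the temperature. This reaction's barrier: 16.7 kcal/mol in electronic energy, 17.3 kcal/mol in free energy; the correction is +0.6 kcal/mol. The entropy term alone comes to +1.9 kcal/mol: a single molecule keeps its translation and nearly all its rotation on the way to the saddle point. In the 99 reactions counted for this class the median correction is +0.7 kcal/mol, four in five from -0.1 kcal/mol to +1.2 kcal/mol; here it lies inside that range. Among these reactions a correction of +0.7 kcal/mol brought the electronic barrier to the one in free energy, within a margin of 0.8 kcal/mol, in at least four cases in five. Here: 16.7 kcal/mol plus 0.7 kcal/mol makes 17.4 kcal/mol, against 17.3 kcal/mol computed: 0.1 kcal/mol apart, inside the margin.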